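Take the two molecules in front of you, `Br[C:2]#[N+:1][O-:9]` and `C[CH:4]=[S:7]`. In the first, a bromine sits on C2, and a triple bond joins C2 to N1. N1 carries the positive formal charge, and O9 on its other side carries the negative one. You have a chain of three atoms, then, C2, N1 and O9, with the bromine at the C2 end. In the second molecule C4 bears a methyl group and a hydrogen, and a double bond ties C4 to S7.

Now write the whole change out: `Br[C:2]#[N+:1][O-:9].C[CH:4]=[S:7]>>C[C@@H:4]1[O:9][N:1]=[C:2](Br)[S:7]1`.

As drawn, from left to right, this step is a 1,3-dipolar cycloaddition of a nitrile oxide to a thiocarbonyl group.

Read the right-hand side with me. You see a ring of five atoms: C4, O9, N1, C2 and S7. The bromine is still on C2, and the methyl group is still on C4, which now carries four different groups: O9, S7, the methyl group and a hydrogen. Two bonds form, C2-S7 and O9-C4, so the two ends of the chain are tied to the two atoms of the double bond. S7-C4 drops to a single bond. C2-N1 is drawn triple on the left and double on the right. The formal charges on N1 and O9 are gone on the right.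

To put numbers on this, you need two conventions. What follows is electronic energy at B3LYP-D3(BJ)/def2-SVP in the gas phase wherever nothing else is named, with each barrier counted from the complex of the two partners. By bond order is meant the Wiberg bond order in the IAO basis, by charge the IAO charge.

Keep your eye on C2-S7 and O9-C4, the two new bonds. Where do they stand in the stretch of the path where the bonds change, right at its opening? At 1% of the stretch of the path in which the bonds change the electronic energy at B3LYP-D3(BJ)/def2-SVP in the gas phase is 2.3 kcal/mol above the complex of the two partners, with C2-S7 at 2.84 Å (bond order 0.06), O9-C4 at 2.66 Å (0.06).

Where does the transition state lie? The transition state lies at 28% of the stretch of the path in which the bonds change. And what do C2-S7 and O9-C4 look like at that spot? At 28% of the stretch of the path in which the bonds change the electronic energy at B3LYP-D3(BJ)/def2-SVP in the gas phase is 4.5 kcal/mol above the complex of the two partners, with C2-S7 at 2.53 Å (bond order 0.22), O9-C4 at 2.39 Å (0.19).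

How high is the climb? The calculation finds a barrier of 4.5 kcal/mol in electronic energy above the complex of the two partners at B3LYP-D3(BJ)/def2-SVP in the gas phase. Right beside it stands a barrier of 6.8 kcal/mol in electronic energy above the complex of the two partners at ωB97M-V/def2-TZVP//B3LYP-D3(BJ)/def2-SVP in the gas phase.

How far have the two forming bonds come at that saddle point? The two forming bonds have made 20% of their change in bond order at the transition state, on average: by that measure (under 40% early, over 60% late) it is early; where it lies on the way, in per cent of the stretch, is another measure. The path runs in one stage.

Further along the stretch, where do C2-S7 and O9-C4 stand? At 73% of the stretch of the path in which the bonds change the electronic energy at B3LYP-D3(BJ)/def2-SVP in the gas phase is 14.7 kcal/mol below the complex of the two partners, with C2-S7 at 2.07 Å (bond order 0.79), O9-C4 at 1.83 Å (0.67).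

The point at 73% of that stretch is not the path's end: its energy stands 26.3 kcal/mol above the minimum at the product end of the path. The calculation arrives at a reaction energy of -41.0 kcal/mol in electronic energy between the minima at the two ends of the path at B3LYP-D3(BJ)/def2-SVP in the gas phase. With the geometries unchanged, a better level, ωB97M-V/def2-TZVP, gives this step a reaction energy of -50.6 kcal/mol.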